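The bonds that have to be made and broken are named by the labels of the reaction as drawn: `CC(C)[CH2:1][C@@H:5](C)[N+:8](C)(C)[O-:4]>>CC(C)/[CH:1]=[CH:5]/C.C[N:8](C)[OH:4]`. As drawn, from left to right, this step is a Cope elimination. H1-O4 is the one bond that forms, H1-C1 and C5-N8 are the two that break, and C1-C5 rises to a double bond.

The reactant is a neutral tertiary amine oxide. Its nitrogen, N8, carries a formal positive charge and four substituents: the oxygen O4, which carries the formal negative charge, two methyl groups and the carbon C5. C5 is a stereocentre, drawn with one configuration, and bears a hydrogen, a methyl group, N8 and C1. C1 is a methylene carbon: one of its two hydrogens is the named H1, and its other carbon substituent is an isopropyl group. The reacting atoms lie along a chain, with O4 on N8, N8 on C5, C5 on C1 and H1 on C1. O4 and H1 stand at the two ends of that chain, and the reactant has no bond between them.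

Two neutral molecules come from the one reactant. One is an alkene, drawn trans, whose new double bond joins C1, now bearing the isopropyl group and one hydrogen, to C5, now bearing the methyl group and one hydrogen; the stereocentre at C5 is gone. The other is dimethylhydroxylamine, in which O4 now bears the former H1 and both formal charges are gone.

Counted from the reactant at its lowest located minimum: electronic energies, gas phase, geometries from B3LYP-D3(BJ)/def2-SVP throughout. At B3LYP/def2-SVP this step's barrier is 15.9 kcal/mol, at B3LYP-D3(BJ)/def2-SVP 16.8 kcal/mol: a move by +0.9 kcal/mol. The 58 steps of its class computed alike show +0.6 kcal/mol in the median for that change, eight of ten between -0.2 kcal/mol and +1.3 kcal/mol: this step lies inside that span. For a next step of this class computed alike: add the class's median to the barrier at B3LYP/def2-SVP and allow for 0.8 kcal/mol: so near the sum came to the barrier at B3LYP-D3(BJ)/def2-SVP in eight of ten or more of these steps. Tried on this step: 16.5 kcal/mol expected, 16.8 kcal/mol found at B3LYP-D3(BJ)/def2-SVP: off by 0.3 kcal/mol, inside the allowance. On the same geometries the more reliable ωB97M-V/def2-TZVP gives this step a barrier of 27.0 kcal/mol.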